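Start with what sits on and next to the reacting atoms, and keep this drawing in front of you: `O=[C:8]1[CH2:3][CH2:2][N:9]1c1ccc(Cl)cc1>>O=[C:8]=[N:9]c1ccc(Cl)cc1.[CH2:3]=[CH2:2]`. What does N9 carry? Beyond its two ring bonds, it carries a para-chlorophenyl group, a benzene ring with the chlorine opposite the nitrogen. And C8? It carries a carbonyl oxygen, joined to it by a double bond. C2 and C3 are plain methylene groups, each with two hydrogens and no substituent of any kind.

The step drawn here, read from left to right, is a [2+2] cycloreversion of a beta-lactam to an alkene and an isocyanate.

Now walk round the ring of `O=[C:8]1[CH2:3][CH2:2][N:9]1c1ccc(Cl)cc1`. It has four members: N9, C8, C3 and C2, and then back to N9. That gives you four ring bonds to look at: N9-C8, C8-C3, C3-C2 and C2-N9. Which of them have to break? Look at the right-hand side, where C2 and C3 stand as a separate molecule. C3-C8 breaks, and C2-N9 breaks. These are opposite sides of the ring, and they share no atom. What becomes of the other two ring bonds? C3-C2 rises to a double bond, and N9-C8 rises to a double bond. Does anything change outside the ring? No: the aryl ring and its chlorine appear unchanged on the right, and no hydrogen moves. What is new on the right-hand side? You now have ethene, `C=C`, and the isocyanate `O=[C:8]=[N:9]c1ccc(Cl)cc1`, in which C8 bears two double bonds, one to oxygen and one to N9.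

Both barriers are electronic energies in the gas phase, counted from the reactant at its lowest located minimum, on geometries from B3LYP-D3(BJ)/def2-SVP. This step's barrier reads 58.4 kcal/mol at B3LYP-D3(BJ)/def2-SVP and 60.6 kcal/mol at ωB97M-V/def2-TZVP, a move by +2.2 kcal/mol. The class's own record, 42 steps computed alike: a median move of +2.3 kcal/mol, eight of ten from +1.7 kcal/mol to +4.7 kcal/mol: this step lies inside that span. The barrier at B3LYP-D3(BJ)/def2-SVP with the class's median added came within 2.4 kcal/mol of the barrier at ωB97M-V/def2-TZVP in eight of ten or more of these steps: allow for as much on a next step of the class. For this step too the sum came within the allowance: 60.7 kcal/mol, 0.1 kcal/mol from its barrier at ωB97M-V/def2-TZVP; without the median added the miss is 2.2 kcal/mol; this step is itself among the 42 steps counted.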